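`c1ccc([C:4]#[N+:2][S-:7])cc1.c1cc(C[C:9]#[CH:6])co1>>c1ccc(-[c:4]2[n:2][s:7][cH:6][c:9]2Cc2ccoc2)cc1`

`c1ccc([C:4]#[N+:2][S-:7])cc1.COC(=O)CC[C:9]#[CH:6]>>COC(=O)CC[c:9]1[c:4](-c2ccccc2)[n:2][s:7][cH:6]1`

As drawn, from left to right, either reaction is a 1,3-dipolar cycloaddition of a nitrile sulfide to an alkyne.

The single change between the two structures lies on the alkyne: the 3-furyl member carries a 3-furyl group where the (methoxycarbonyl)methyl member carries a (methoxycarbonyl)methyl group. The nitrile sulfide is benzonitrile sulfide in both reactions. A phenyl ring sits on C4, C4 is triply bonded to N2, and N2 is bonded to S7, with a positive formal charge on N2 and a negative one on S7. Each alkyne is terminal: C9 and C6 share the triple bond, and C6 carries a hydrogen. C9 carries a methylene carbon in both members, and the changed group is attached to that methylene carbon. The group therefore stands one carbon away from C9, on an atom that gains no bond and loses none.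

In both reactions, two bonds form, C4-C9 and S7-C6, and no bond breaks. C4-N2 and C9-C6, each drawn triple in the starting molecules, stay in place as ring bonds of the product. Each product is an isothiazole, a five-membered ring with one nitrogen and one sulfur. Going round it, the atoms run C4, N2, S7, C6 and C9, with the phenyl ring on C4, the hydrogen on C6 and the methylene carbon with its group on C9.

The level B3LYP-D3(BJ)/def2-SVP and the gas phase apply to every barrier here; no structure is optimised anew for the other kind of energy: geometries and harmonic frequencies are those of B3LYP-D3(BJ)/def2-SVP; a barrier means, for both members, the height above the separated molecules; gaps of 1.0 kcal/mol or less are left uncalled; the free energies are for 298.15 K, each molecule taken as an ideal gas at 1 atm; two freely moving molecules have become one body at the saddle point, which trades translation and rotation for vibration, and the free energy counts this trade where the electronic energy does not.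

The barriers in electronic energy are 5.9 kcal/mol for the 3-furyl member and 7.3 kcal/mol for the (methoxycarbonyl)methyl member; the gap is 1.4 kcal/mol, and the lower barrier is the 3-furyl member's.

For the 3-furyl member the barrier in free energy is 19.5 kcal/mol, for the (methoxycarbonyl)methyl member it is 21.6 kcal/mol; between the two lies a gap of 2.1 kcal/mol, the 3-furyl member being the lower.

The change from electronic energy to free energy moves the 3-furyl member's barrier by +13.6 kcal/mol and the (methoxycarbonyl)methyl member's by +14.3 kcal/mol; the gap between the two, counted as the (methoxycarbonyl)methyl member's barrier less the 3-furyl member's, changes from +1.4 kcal/mol to +2.1 kcal/mol, by 0.7 kcal/mol.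

Over 343 counted pairs, made of 273 reactions of this class, the sizes of the moves have these medians: 11.8 kcal/mol for a barrier, 0.4 kcal/mol for a gap; for eight of ten gaps the move is 1.0 kcal/mol or less; the order that is called in electronic energy, in 116 pairs, stands in free energy in 84, is turned round in none and is too close to call in 32; the count takes in this pair too.

For a further pair of this class, the gap in electronic energy stands for the gap in free energy, give or take 1.0 kcal/mol in eight cases of ten; a single barrier is another matter: its median move, 11.8 kcal/mol, is at least twice the gap's, 0.4 kcal/mol; the 1.0 kcal/mol comes from the spread of the gaps' moves and says nothing of the error of the harmonic treatment.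

Here the gap moves by 0.7 kcal/mol, which is within the allowance of 1.0 kcal/mol; and the order stands: the lower barrier is the 3-furyl member's in electronic energy and in free energy.

How often such an estimate holds was counted on some computed cases of the class; for further cases it may hold less often.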